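`CC(=O)[C:9]#[N+:3][O-:2].C[C:7](C)=[CH2:6]`

Let us start with what you can read off the drawing. What sits on the reacting atoms? On one partner an acetyl group stands on C9, and C9 carries a triple bond to N3, which in turn carries O2. N3 is drawn with a positive charge and O2 with a negative one, and O2 has no other neighbour. On the other partner C7 bears two methyl groups and a double bond to C6, and C6 is a methylene end with its two hydrogens. Here is the reaction as drawn: `CC(=O)[C:9]#[N+:3][O-:2].C[C:7](C)=[CH2:6]>>CC(=O)[C:9]1=[N:3][O:2][C:7](C)(C)[CH2:6]1`.

What has to happen? Look at the product. Which end of the alkene meets which end of the chain of C9, N3 and O2? The drawing answers that: C9 joins the methylene end C6, and O2 joins C7, the carbon with the two methyl groups. So C9-C6 forms and O2-C7 forms in the same step. What becomes of the multiple bonds of the two partners? C9-N3 goes from triple to double as drawn, and C6-C7 drops to a single bond. The formal charges on N3 and O2 are gone from the product. Count the ring of the product: C9, N3, O2, C7 and C6, five atoms in all. The acetyl group and the two methyl groups take no part in the bond changes as drawn, and each stays on the carbon that carried it. At the saddle point the reacting atoms form a ring of five atoms. How high is that saddle point?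

No structure was relaxed in a solvent: each number there rests on single points at the gas-phase geometries and is set against the gas phase; energies are electronic, at B3LYP-D3(BJ)/def2-SVP, the barrier counted from the complex of the two partners; 0.5 kcal/mol or less counts as about the same. For this step the calculation finds a barrier of 11.5 kcal/mol in the gas phase. In the conductor-like model acetonitrile lowers the barrier by 0.2 kcal/mol and toluene lowers it by 0.1 kcal/mol: both count as about the same as in the gas phase. In SMD acetonitrile lowers the barrier by 0.1 kcal/mol and toluene raises it by 0.1 kcal/mol: both count as about the same as in the gas phase. Which of the two continuum models is used, the conductor-like one or SMD, moves the barrier by no more than 0.5 kcal/mol for either solvent. By charge is meant the IAO charge. The labelled atoms are C9, N3 and O2 of the three-atom chain and C6 and C7 of the alkene: at them C9-C6 and O2-C7 form, C9-N3 goes from triple to double as drawn, and C6-C7 drops to a single bond. The labelled atoms bear 0.16 e less charge, whatever its sign, at the transition state than at the reactant end of the path. Take 100 steps computed alike whose labelled atoms bear over 0.10 e less charge, signs aside, at the transition state: acetonitrile in the conductor-like model lowers the barrier in 31 of them, leaves it about the same in 36 and raises it in 33; this step is among the 36 with about the same barrier; in SMD acetonitrile leaves this step's barrier about the same.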